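Which bonds change in `C[Si](C)(C)[CH2:6][C:5](=O)[N:2]=[N+:7]=[N-:8]>>C[Si](C)(C)[CH2:6][N:2]=[C:5]=O.[N:7]#[N:8]`, and where does the barrier of this step stand among the steps of its class?

As drawn, from left to right, this step is a Curtius rearrangement.

C6-N2 forms, C6-C5 breaks and N2-N7 breaks: that is one new bond and two lost ones. Beside these, C5-N2 rises to a double bond and N7-N8 rises to a triple bond.

The reactant is an acyl azide, an open-chain molecule with no ring, neutral overall. Counted from the silicon, its chain of reacting atoms reads C6, C5, N2, N7, N8. C5 is the carbonyl carbon: it carries a double bond to oxygen, a single bond to the methylene carbon C6 and a single bond to N2. C6 carries two hydrogens and a trimethylsilyl group, with the silicon directly on C6. N2 is the inner nitrogen of the azide group, joined to C5 and, by a double bond, to N7. N7 bears a formal positive charge and is double-bonded to N8, which bears a formal negative charge. C5 and N2 are bonded in the reactant, while C6 stands two bonds from N2, joined through C5.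

The two hydrogens and the silicon group stay on C6, and the oxygen stays on C5. The three methyl groups on silicon take no part in any of the bond changes.

Two products leave the step. One is trimethylsilylmethyl isocyanate, in which N2 now bears C6 and a double bond to C5, and C5 bears double bonds to N2 and to oxygen. The other is neutral dinitrogen, N7 triple-bonded to N8.

Electronic energies in the gas phase, barriers from the reactant at its lowest located minimum; both levels on geometries from B3LYP-D3(BJ)/def2-SVP.

Between B3LYP-D3(BJ)/def2-SVP and ωB97M-V/def2-TZVP this step's barrier moves by -8.4 kcal/mol: from 36.3 kcal/mol to 27.9 kcal/mol.

Eight of ten of the 203 steps of its class computed alike show a move between -9.1 kcal/mol and -7.2 kcal/mol, with a median of -8.0 kcal/mol: this step lies inside that span.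

The barrier at B3LYP-D3(BJ)/def2-SVP with the class's median added came within 1.1 kcal/mol of the barrier at ωB97M-V/def2-TZVP in eight of ten or more of these steps: allow for as much on a next step of the class.

For this step the sum is 28.3 kcal/mol and the barrier at ωB97M-V/def2-TZVP 27.9 kcal/mol: 0.4 kcal/mol apart, within the allowance.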